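Student: Given `COC(=O)[CH:1]=[N+:9]=[N-:7].c1ccc([N:6]=[C:4]=[S:3])cc1>>COC(=O)[C@@H:1]1[N:9]=[N:7]/[C:4](=[N:6]\c2ccccc2)[S:3]1`, which bonds change in this step, where does the transition state lie, and how high is the barrier?

Tutor: Two bonds have to be made. C1-S3 forms, tying the carbon that bears the ester group to sulfur, and N7-C4 forms, tying the terminal nitrogen to the central carbon of the isothiocyanate group. No bond is drawn as breaking. Two drawn double bonds change: C1-N9 drops to a single bond, and S3-C4 drops to a single bond.

The step drawn here, read from left to right, is a 1,3-dipolar cycloaddition of a diazo compound to an isothiocyanate. This way round at the carbon-sulfur double bond is one of several ways in which these two partners could add: at either double bond of the isothiocyanate group, and either way round at each; calculation alone does not settle which way such partners take in an experiment.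

Now let us name the players. Partner A is `COC(=O)[CH:1]=[N+:9]=[N-:7]`, which bears C1, N7 and N9, and partner B is `[S:3]=[C:4]=[N:6]c1ccccc1`, which bears S3, C4 and N6. The product is drawn with a five-membered ring. The ester group stays on C1, and the phenyl ring stays on N6, outside that ring.

So here is the open question: do the two new bonds grow in a single event, or does one of them wait for an intermediate? Along the path the bonds change in one stage. Looking at the pair of new bonds, along the path C1-S3 and N7-C4 change together.

What does the saddle point look like? The optimised structure has C1-S3 at 2.37 Å and N7-C4 at 2.01 Å at the transition state. For comparison, the cycle closes with C1-S3 at 1.83 Å at the product end of the path and N7-C4 at 1.45 Å.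

Lengths alone leave the progress of each bond open, and bond orders help here. The bond orders are of Wiberg's kind, in the IAO basis and the charges are IAO charges, at B3LYP-D3(BJ)/def2-SVP. How far has each new bond come? The bond order of C1-S3 at the transition state, 0.41, and that of N7-C4, 0.43, are about the same. On average the two forming bonds stand at 42% of their change in bond order at the transition state, and the saddle point is central.

Which partner gives electrons on the way up? Partner A has given up 0.09 e of charge at the transition state, and partner B has taken up 0.09 e of charge at the transition state.

Now we can turn to the energies. The level is ωB97M-V/def2-TZVP//B3LYP-D3(BJ)/def2-SVP in the gas phase and the energies are given in electronic energy, unless something else is named; a barrier is counted from the complex of the two partners. How high is the saddle point? The calculation gives a 36.8 kcal/mol barrier above the complex of the two partners, in electronic energy at ωB97M-V/def2-TZVP//B3LYP-D3(BJ)/def2-SVP in the gas phase.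

What does bending each partner into shape cost? The electronic distortion energy of partner A at B3LYP-D3(BJ)/def2-SVP in the gas phase, 26.9 kcal/mol, is larger than that of partner B, 19.5 kcal/mol. Against that cost stands an electronic interaction energy of -18.9 kcal/mol between the two distorted partners at the transition state at B3LYP-D3(BJ)/def2-SVP in the gas phase.

Where does the step end? The path closes with a reaction energy of -0.9 kcal/mol between the minima at the two ends of the path, in electronic energy at ωB97M-V/def2-TZVP//B3LYP-D3(BJ)/def2-SVP in the gas phase.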